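`CS(=O)(=O)c1ccc([C@@H:3](CC2CCOCC2)[C:1]([NH:2][c:4]2nccn[cH:5]2)=[O:6])cc1Cl`

Walking in from the far end: a methylsulfonyl group sits on a benzene ring that also bears a chlorine, and across that ring from the sulfur hangs the stereocentre C3. C3 carries a tetrahydropyranylmethyl arm and the carbonyl carbon C1, with O6 on it. From C1 we reach N2, which holds H2 and the pyrazine ring through C4, and C1-N2 is the moving part. No bond forms or breaks: this is a rotation about the bond from carbon to nitrogen in an N-aryl amide. In the form it leaves H2 stands on the side of O6, and in the form it reaches C4 does. A neural network potential named OrbMol v2 provided both geometries and energies.

The forecaster took the start for the unusual cis-type amide, with the ring on the same side as the crowded tertiary carbon C3, and the end for the ordinary arrangement, and called the motion downhill. The drop was judged to exceed that of a simple anilide, as the ring hydrogen on C5 could lie flat against O6 in a weak attractive contact at the end, with the ring nitrogen beside H2 in a favourable dipole arrangement. At the start, the forecaster reasoned, the ring was pushed against branched C3 and its large groups, and it probably twisted and lost conjugation. The barrier was traced to breaking the overlap between the nitrogen lone pair and the carbonyl, with the electron-poor pyrazine already competing for that lone pair and weakening the partial double bond. At the saddle the lone pair could still donate into the ring, which was thought to stabilise that state. C1-N2 was pictured as lengthening there, yet staying shorter than a pure single bond, as the nitrogen remained attached to a planar acyl carbon and conjugated with the ring.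

The scale is gas-phase electronic energy, from the starting minimum, unless said otherwise. The calculation lands on a barrier of 12.6 kcal/mol in electronic energy. The path started from a single initial conformer. The guess of 11.0 kcal/mol for the barrier in electronic energy came out 1.6 kcal/mol too low. Next to that stands 12.4 kcal/mol as the free energy of activation at 298 K (low modes treated after Grimme). Counted from the start, the final form is 2.9 kcal/mol lower in electronic energy. The forecast of -6.0 kcal/mol for end minus start in electronic energy was 3.1 kcal/mol too low. In free energy at 298 K the end lies at -2.6 kcal/mol against the start. That leaves 15.5 kcal/mol in electronic energy for the reverse step.

Now the geometry, atom by atom. C1-N2 goes from 1.39 Å through 1.46 Å at the saddle to 1.37 Å. For the axis at the transition state the forecast came to 1.43 Å, 0.03 Å too short. The angle sum at N2 moves from 359° through about 345° at the saddle to 360°. C1-O6 stands at 1.19 Å at the saddle point, against 1.21 Å in the form it leaves and 1.21 Å in the form it reaches. At the transition state both groups on N2 lean toward O6, one on each face of the carbonyl plane. In the form it leaves the torsion O6-C1-N2-H2 is about 5°, at the transition state 76°, in the form it reaches about 180°. In the form it leaves the dihedral angle O6-C1-N2-C4 is about 180°, at the saddle point -60°, in the form it reaches about 0°. The departure from flat about N2-C4 moves from about 30° in the form it leaves to about 30° in the transition state and to about 5° in the form it reaches. A turn about N2-C4 comes with the motion. The potential aims to copy ωB97M-V with def2-TZVPD. A last caveat for the margin. Just one of the two ways over the top was followed.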